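`[cH:5]1[cH:6][n:3][n:9][cH:7][n:4]1.[CH2:11]=[CH2:10]>>[CH:5]1=[N:4][C@@H:7]2[N:9]=[N:3][C@H:6]1[CH2:11][CH2:10]2`

`[cH:5]1[cH:6][n:3][n:9][cH:7][n:4]1.C[Si](C)(C)O[CH:10]=[CH2:11]>>C[Si](C)(C)O[C@H:10]1[C@H:7]2[N:9]=[N:3][C@H:6]([CH:5]=[N:4]2)[CH2:11]1`

One class holds both reactions shown: taken from left to right as drawn, either one is a Diels-Alder reaction of an azine with an alkene or allene.

The single change between the two reactions stands on C10 of the alkene: the hydrogen member carries a hydrogen atom there, the trimethylsiloxy member a trimethylsiloxy group, bound to C10 through its oxygen atom. On the left-hand side of each reaction stand two separate molecules: the six-membered azine ring, with the atoms C5, C6, N3, N9, C7 and N4 in that sequence around it, and the alkene with its double bond C11-C10. On the right-hand side of each stands one bicyclic molecule. Two bonds are new there: C6-C11 and C7-C10 form, joining the alkene carbons to the ring carbons C6 and C7. No link between two atoms is gone. C11-C10 drops to a single bond; C6-N3, N9-C7, C5-C6 and C7-N4 are single bonds on the right-hand side, and N3-N9 and C5-N4 are double bonds there. C6 and C7 are bridgeheads, linked by three two-atom bridges: N3-N9, C5-N4 and C11-C10. The changed group sits on C10 on each side, directly on an atom whose bonds change: on the left-hand side on an alkene carbon, on the right-hand side on a carbon of the new bond C7-C10, next to C7 and C11.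

Only the kind of energy changes; level and medium stay B3LYP-D3(BJ)/def2-SVP and the gas phase; lower means further towards the negative; at 1.0 kcal/mol or less apart, two reaction energies are too close to call; the four numbers rest on the structures optimised at B3LYP-D3(BJ)/def2-SVP, on which the harmonic frequencies are computed at the same level; one definition serves both members: right-hand side less left-hand side, taken between the separate, relaxed molecules of the two sides; the conditions behind a free energy are an ideal gas at 1 atm for each molecule, and 298.15 K; a product that is one molecule has less free motion than the two reactants had, and only the free energy counts that loss of entropy. In electronic energy the reaction energy of the hydrogen member is -18.0 kcal/mol and that of the trimethylsiloxy member -13.7 kcal/mol, so that the hydrogen member lies 4.3 kcal/mol lower. The hydrogen member has a reaction energy of -1.0 kcal/mol in free energy, the trimethylsiloxy member one of 5.6 kcal/mol; the hydrogen member's reaction energy is the lower of the two, by 6.6 kcal/mol. The difference, the trimethylsiloxy member's reaction energy less the hydrogen member's, is what a formal exchange would cost or give: the trimethylsiloxy member's reaction forwards together with the hydrogen member's backwards. On going from electronic energy to free energy the reaction energy of the hydrogen member shifts by +17.0 kcal/mol, the one of the trimethylsiloxy member by +19.3 kcal/mol; that takes the difference from +4.3 kcal/mol to +6.6 kcal/mol: a change of 2.3 kcal/mol. From 277 reactions of this class 319 pairs were formed and counted: a pair's difference changes by a median of 0.6 kcal/mol, against 18.9 kcal/mol for a reaction energy alone, both as sizes; in eight pairs out of ten the change is 1.1 kcal/mol or less; a lower member can be named in electronic energy in 233 pairs: in free energy the same member is lower in 213, the other in none, and the call is too close in 20; the pairs counted for the class include this pair. On a further pair from this class, estimate the difference in free energy by the one in electronic energy; eight times out of ten the two lie within 1.1 kcal/mol; the ranking is kept in 213 of 233 ranked pairs; a difference changes by 0.6 kcal/mol in the median, a reaction energy on its own shifts by 18.9 kcal/mol: at least twice as much; whether the harmonic treatment is right in itself, these counts do not say. Carried over unchanged, this pair's difference would be off by 2.3 kcal/mol, outside the 1.1 kcal/mol allowed; the hydrogen member stays the lower member, in electronic energy and in free energy.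

How often such an estimate holds was counted on some computed cases of the class; for further cases it may hold less often.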